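For the step `Cc1ccc([C:3]2=[CH:5][CH:4]=[CH:8][C@@:1]2(C)[CH:7]=O)cc1>>Cc1ccc([C:3]2=[C:1](C)[C@H:8]([CH:7]=O)[CH:4]=[CH:5]2)cc1`, how high is the barrier at the level of the optimised structures, and how far does that number differ at other levels on the same geometries?

The bond C7-C8 has to form and the bond C7-C1 has to break, so C7, the carbon that carries the oxygen, passes from ring atom C1 to its neighbour C8. Both sides contain the five-membered ring of C1, C3, C5, C4 and C8. C1 keeps its methyl group, and C3 keeps its methyl-substituted phenyl ring. In the same step C1-C3 rises to a double bond and C4-C5 rises to a double bond, while C8-C4 drops to a single bond and C5-C3 drops to a single bond. As drawn, from left to right, this step is a [1,5]-sigmatropic shift of an acyl group around a cyclopentadiene ring.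

The saddle point and the minima on both sides were optimised at B3LYP-D3(BJ)/def2-SVP in the gas phase, and each other level here is a single point on those geometries. Two questions are open: what are the barrier and the reaction energy at the level of the optimised structures, and by how much does each single point shift the barrier?

Unless something else is named, an energy here is an electronic energy at B3LYP-D3(BJ)/def2-SVP in the gas phase, and a barrier is counted from the reactant at its lowest located minimum. The calculation gives a barrier in electronic energy above the reactant at its lowest located minimum at B3LYP-D3(BJ)/def2-SVP in the gas phase that comes to 15.3 kcal/mol. Beside it stands a reaction energy of 1.2 kcal/mol in electronic energy between the separate, relaxed molecules of the two sides at B3LYP-D3(BJ)/def2-SVP in the gas phase.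

What happens when the functional stays and another basis set comes in? On the same geometries the calculation yields a barrier in electronic energy above the reactant at its lowest located minimum at B3LYP-D3(BJ)/6-31G(d)//B3LYP-D3(BJ)/def2-SVP in the gas phase that comes to 15.1 kcal/mol. With it comes a reaction energy of 0.9 kcal/mol in electronic energy between the separate, relaxed molecules of the two sides at B3LYP-D3(BJ)/6-31G(d)//B3LYP-D3(BJ)/def2-SVP in the gas phase. Set against B3LYP-D3(BJ)/def2-SVP, B3LYP-D3(BJ)/6-31G(d)//B3LYP-D3(BJ)/def2-SVP moves the barrier, counted from the reactant at its lowest located minimum, by 0.2 kcal/mol, which counts as about the same, both in electronic energy in the gas phase.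

Now the basis set of the optimised structures stays and another functional comes in. This time those geometries carry a barrier in electronic energy above the reactant at its lowest located minimum at PBE0-D3(BJ)/def2-SVP//B3LYP-D3(BJ)/def2-SVP in the gas phase that comes to 12.5 kcal/mol. Its partner is a reaction energy of 0.9 kcal/mol in electronic energy between the separate, relaxed molecules of the two sides at PBE0-D3(BJ)/def2-SVP//B3LYP-D3(BJ)/def2-SVP in the gas phase. Set against B3LYP-D3(BJ)/def2-SVP, PBE0-D3(BJ)/def2-SVP//B3LYP-D3(BJ)/def2-SVP lowers the barrier, counted from the reactant at its lowest located minimum, by 2.8 kcal/mol, both in electronic energy in the gas phase.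

A further functional goes with the basis set of the second level. Here the calculation arrives at a barrier in electronic energy above the reactant at its lowest located minimum at M06-2X/6-31G(d)//B3LYP-D3(BJ)/def2-SVP in the gas phase that comes to 14.3 kcal/mol. The two sides then stand apart by a reaction energy of 1.0 kcal/mol in electronic energy between the separate, relaxed molecules of the two sides at M06-2X/6-31G(d)//B3LYP-D3(BJ)/def2-SVP in the gas phase.

The remaining level takes another functional and another basis set at once. For the barrier it delivers a barrier in electronic energy above the reactant at its lowest located minimum at ωB97X-D/def2-TZVP//B3LYP-D3(BJ)/def2-SVP in the gas phase that comes to 14.9 kcal/mol. For the two sides it delivers a reaction energy of -0.3 kcal/mol in electronic energy between the separate, relaxed molecules of the two sides at ωB97X-D/def2-TZVP//B3LYP-D3(BJ)/def2-SVP in the gas phase. Set against B3LYP-D3(BJ)/def2-SVP, ωB97X-D/def2-TZVP//B3LYP-D3(BJ)/def2-SVP moves the barrier, counted from the reactant at its lowest located minimum, by 0.4 kcal/mol, which counts as about the same, both in electronic energy in the gas phase.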